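`CO[c:5]1o[cH:4][cH:7][cH:8]1.N#C[C:3]#[C:6]C#N`

A methoxy group sits on C5 of the furan `CO[c:5]1o[cH:4][cH:7][cH:8]1`, beside the ring oxygen, and hydrogens sit on the neighbouring C8 and on C4, the other carbon next to that oxygen. A cyano group sits on each of C3 and C6, the two carbons of the triple bond in `N#C[C:3]#[C:6]C#N`. The product side holds one molecule, `CO[C@:5]12O[C@H:4]([CH:7]=[CH:8]1)[C:6](C#N)=[C:3]2C#N`. As drawn, from left to right, this step is a Diels-Alder reaction with an alkyne as the dienophile. As drawn, the furan has its double bonds at C5-C8 and C7-C4, and C8-C7 is single. On the product side C5-C3 forms, joining the methoxy-bearing carbon to one alkyne carbon, and C4-C6 forms, joining the hydrogen-bearing carbon next to the ring oxygen to the other. No pair of bonded atoms comes apart in the drawing. C5-C8 drops to a single bond, C7-C4 drops to a single bond, C8-C7 rises to a double bond and C3-C6 drops to a double bond. C5 and C4 are four-coordinate carbons, drawn as stereocentres, and C5 bears two oxygen atoms, that of the methoxy group and the former ring oxygen. The atoms C5, C8, C7, C4, C6 and C3 make up a six-membered carbon ring, and the oxygen of the furan bridges it between C5 and C4. Two five-membered rings share that oxygen: one holds C8 and C7, the other C3 and C6. A single level serves throughout, B3LYP-D3(BJ)/def2-SVP in the gas phase, for geometries and harmonic frequencies too; in this class two molecules become one; both reaction energies are taken between the separate, relaxed molecules of the two sides, the reactant side's energy being taken off the product side's. This step has an electronic reaction energy of -18.6 kcal/mol; with zero-point energy it stands at -16.3 kcal/mol: a correction of +2.3 kcal/mol. Every vibration keeps some energy even at absolute zero, its zero-point energy; one molecule made from two has more vibrations than the two had together. Whatever the class, over 22,029 computed steps in which two molecules become one, the largest with 28 non-hydrogen atoms, the corrections have their median at +4.5 kcal/mol; +3.4 kcal/mol to +5.6 kcal/mol holds four in five; a step of an unknown class can go by this: add 4.5 kcal/mol to its electronic reaction energy, give or take 1.1 kcal/mol. That margin comes from the classes counted, most of them cycloadditions, and holds less often outside them. Among 121 counted steps of this class the median correction is +4.5 kcal/mol; +3.7 kcal/mol to +5.2 kcal/mol holds four in five; the step told here stands under that range. With the class known, add 4.5 kcal/mol to a further step's electronic reaction energy to get the one with zero-point energy, with a margin of 0.8 kcal/mol (how far that range reaches from its median); it is the correction's spread that the margin measures: how accurate the reaction energy is at this level is another matter. This step by the coarser rule: -14.1 kcal/mol, against -16.3 kcal/mol from the calculation, a gap of 2.2 kcal/mol, outside that rule's margin of 1.1 kcal/mol. The class's rule yields -18.6 kcal/mol plus 4.5 kcal/mol, that is -14.1 kcal/mol, and leaves 2.2 kcal/mol to the computed -16.3 kcal/mol: outside the class's margin of 0.8 kcal/mol; the two estimates are equally close.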